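A: Start with what the forecaster could see: the structures, the bonds that change, the level and the medium. It could see no number of the calculation, neither an energy nor a distance.

B: Then put the same drawing in front of me.

A: `FC(F)(F)[C:3]1=[C:9](C(F)(F)F)[C@@:5]2(C3OCCO3)O[C@@H:6]1[CH:8]=[CH:1]2>>FC(F)(F)[c:3]1[c:9](C(F)(F)F)[c:5](C2OCCO2)o[cH:6]1.[CH:1]#[CH:8]`

B: Read it for me, atom by atom.

A: An oxygen bridges C5 and C6. Besides that oxygen, C5 is bonded to C9, to C1 and to the cyclic acetal group. C6 is bonded to C3, to C8 and to one hydrogen. A trifluoromethyl group stands on each of C3 and C9, and those two carbons share a drawn double bond. C1 and C8 share the other drawn double bond. C5-C1 and C6-C8 are the two bonds that break, and the drawing ends with the furan `FC(F)(F)c1coc(C2OCCO2)c1C(F)(F)F` and the alkyne `C#C`.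

A: As drawn, from left to right, this step is a retro-Diels-Alder loss of an alkyne from a 7-oxanorbornadiene to a furan.

B: What did the forecaster make of the barrier from that drawing alone?

A: The forecaster thought that losing this unsubstituted alkyne should be less than easy. It reasoned that forming the furan ring and splitting one molecule into two should ease the free-energy barrier. The forecaster guessed one value by weighing these two thoughts.

B: And the two breaking bonds? Would they look alike?

A: The forecaster reasoned that the trifluoromethyl groups would do little to set them apart. It argued that the more substituted C5 should let go of C1 sooner than C6 lets go of C8. The forecaster expected C5-C1 to be the longer bond at the saddle point, with C6-C8 slightly shorter.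

B: What overall look would that give the saddle point?

A: The forecaster judged from the size of those stretches that the transition state should be central.

B: Now the geometry. Where does the path begin?

A: The calculation begins from C5-C1 at 1.55 Å at the reactant end of the path and C6-C8 at 1.55 Å.

B: Where does C5-C1 stand at the saddle point?

A: The computed structure has C5-C1 at 2.14 Å at the transition state. The forecast of 2.25 Å for C5-C1 came out 0.11 Å too long, which counts as a hit.

B: And its partner?

A: In the same structure there is C6-C8 at 2.14 Å, and the forecast of 2.14 Å for C6-C8 came out exactly right, which counts as a hit. C5-C1 at the transition state, 2.14 Å, and C6-C8, 2.14 Å, are about the same.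

B: Distances aside, how far have these two bonds come?

A: For that measure, the charges are IAO charges and the bond orders are of Wiberg's kind, in the IAO basis, at B3LYP-D3(BJ)/def2-SVP. The optimised structure carries C5-C1 with a bond order of 0.38 at the transition state and C6-C8 with a bond order of 0.39. The two breaking bonds have made 60% of their change in bond order on average.

B: What kind of saddle point is that?

A: The blind forecast that the transition state would be central holds: this is a central transition state.

B: Does anything separate the two bonds along the way?

A: Along the path C5-C1 and C6-C8 change together, and along the path the bonds change in one stage. C5-C1 and C6-C8 are about equally far along at the transition state, and the structure has a synchronicity of 0.99 at the transition state.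

B: What about the ring that becomes the furan?

A: Around that ring stand C5-C9 with a bond order of 1.26 at the transition state, C3-C6 with a bond order of 1.28 and C9-C3 with a bond order of 1.47. The pair that leaves has C8-C1 with a bond order of 2.48.

B: And the charges on those two leaving carbons?

A: The calculation places a charge of -0.16 e on C8 at the reactant end of the path and a charge of -0.21 e on C8 at the transition state. Its other end carries a charge of -0.14 e on C1 at the reactant end of the path and a charge of -0.19 e on C1 at the transition state.

B: Now the energies. Where do the two sides of the step stand?

A: Energies are given in free energy (low modes after Grimme, 1 atm) at ωB97X-D/def2-TZVP//B3LYP-D3(BJ)/def2-SVP in the gas phase, unless something else is named, and a barrier is counted from the reactant at its lowest located minimum. The step comes with a 1.8 kcal/mol reaction energy in free energy (low modes after Grimme, 1 atm) between the separate, relaxed molecules of the two sides at ωB97X-D/def2-TZVP//B3LYP-D3(BJ)/def2-SVP in the gas phase.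

B: Does a surrounding continuum move the barrier?

A: Going from the gas phase to the SMD (solvation model based on density) continuum model of acetonitrile at B3LYP-D3(BJ)/def2-SVP, in electronic energy, moves the barrier, counted from the reactant at its lowest located minimum, by 0.7 kcal/mol, which counts as about the same. Going from the gas phase to the SMD (solvation model based on density) continuum model of toluene at B3LYP-D3(BJ)/def2-SVP, in electronic energy, moves the barrier, counted from the reactant at its lowest located minimum, by 1.0 kcal/mol, which counts as about the same.

B: How high is the barrier itself, then, across the levels?

A: With the saddle point and the minima on both sides kept as optimised at B3LYP-D3(BJ)/def2-SVP, the barrier in free energy (low modes after Grimme, 1 atm) above the reactant at its lowest located minimum in the gas phase comes to 33.1 kcal/mol at B3LYP-D3(BJ)/def2-SVP, 38.5 kcal/mol at PBE0-D3(BJ)/def2-SVP, 37.1 kcal/mol at PBE0-D3(BJ)/def2-TZVP, 38.9 kcal/mol at ωB97X-D/6-311+G(d,p) and 38.5 kcal/mol at ωB97X-D/def2-TZVP. The blind forecast of 29.0 kcal/mol for the barrier in free energy (low modes after Grimme, 1 atm) above the reactant at its lowest located minimum at ωB97X-D/def2-TZVP//B3LYP-D3(BJ)/def2-SVP in the gas phase came out 9.5 kcal/mol too low.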